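The reaction as drawn is `O[CH2:5][OH:1].C[CH:7]=[O:6]>>C[CH:7]([O:6][CH2:5]O)[OH:1]`. A class here gathers steps in which the same bonds change; in this step two carbon-oxygen bonds form, a carbon-oxygen bond breaks and a carbon-oxygen double bond becomes a single bond; its fellow members are steps that start from two molecules, from a public data set, recomputed here. The sorting looks at the changing bonds and at which of them share an atom, at nothing beyond in the molecules; the members hold up to 10 non-hydrogen atoms. O1-C7 forms, C5-O6 forms, C5-O1 breaks, and C7-O6 drops to a single bond. Methanediol supplies C5, a carbon that carries two hydrogens and two hydroxyl groups; the oxygen of one of those groups is O1, and the other group has no label. Acetaldehyde supplies the carbonyl group, with C7 as its carbon and O6 as its oxygen; C7 also carries a hydrogen and a methyl group. Both molecules are neutral and open-chain, and the drawing shows no ring in either. C5 has no carbon neighbour, while the methyl carbon is the one carbon neighbour of C7. O1 brings its hydrogen along to C7, and O6 has no hydrogen on either side of the arrow. At the saddle point, O1, C5, O6 and C7 make up a ring of four atoms. The product is one open chain with O6 as a bridge between C5 and C7. C7 now bears the hydroxyl oxygen O1, O6, the methyl group and its hydrogen; C5 bears O6, the unlabelled hydroxyl group and two hydrogens. Counted from the separated molecules: electronic energies, gas phase, geometries from B3LYP-D3(BJ)/def2-SVP throughout. 65.0 kcal/mol at M06-2X/def2-TZVP, 62.2 kcal/mol at ωB97M-V/def2-TZVP: this step's barrier moves by -2.8 kcal/mol between the two. That move has a median of -2.1 kcal/mol in its class (102 steps computed alike) and runs from -3.4 kcal/mol to -1.1 kcal/mol in eight of ten: this step lies inside that span. What carries over to a next step computed alike is the barrier at M06-2X/def2-TZVP plus the class's median, with an allowance of 1.3 kcal/mol, as an estimate of the barrier at ωB97M-V/def2-TZVP: of the steps counted, eight of ten or more bear that out. If nothing is added, this step's barrier at M06-2X/def2-TZVP is 2.8 kcal/mol off the one at ωB97M-V/def2-TZVP; the sum with the median, 62.9 kcal/mol, is 0.7 kcal/mol off, within the allowance. This step is itself among the 102 steps counted.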